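Start with what the drawing settles: `CC(=O)c1ccc([S@@:4](=O)[O:5][CH2:8][C:6]#[CH:9])cc1>>CC(=O)c1ccc([S@:4](=O)([CH:9]=[C:6]=[CH2:8])=[O:5])cc1`. On the left, S4 carries a terminal oxygen, O5 and an aryl ring bearing an acetyl group. O5 is bonded to the methylene carbon C8, C8 is bonded to C6, and C6 is triply bonded to the terminal alkyne carbon C9. On the right, S4 is bonded directly to C9, and O5 is a doubly bonded oxygen on sulfur. So C9-S4 forms and C8-O5 breaks, while C6-C9 drops to a double bond, C6-C8 rises to a double bond and O5-S4 rises to a double bond. At the transition state, the reacting atoms S4, O5, C8, C6 and C9 form a ring of five atoms.

As drawn, from left to right, this step is a [2,3] rearrangement of a propargyl sulfinate to an allenyl sulfone.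

What has to be known before anyone quotes a barrier for this step? Which kind of energy is meant? How far does the figure move from one kind to the next? Does the reference state matter?

A figure needs its terms first: the level is ωB97M-V/def2-TZVP//B3LYP-D3(BJ)/def2-SVP in the gas phase and the energies are given in electronic energy, unless something else is named; a barrier is counted from the reactant at its lowest located minimum. For this saddle point, the calculation finds a 28.1 kcal/mol barrier in electronic energy above the reactant at its lowest located minimum at ωB97M-V/def2-TZVP//B3LYP-D3(BJ)/def2-SVP in the gas phase.

Does zero-point energy change that answer? The corrected figure is a 27.8 kcal/mol barrier in electronic energy with zero-point energy above the reactant at its lowest located minimum at ωB97M-V/def2-TZVP//B3LYP-D3(BJ)/def2-SVP in the gas phase. Going from electronic energy to electronic energy with zero-point energy at B3LYP-D3(BJ)/def2-SVP in the gas phase moves the barrier, counted from the reactant at its lowest located minimum, by 0.3 kcal/mol, which counts as about the same.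

What about enthalpy? Taking it next, the step has a 27.0 kcal/mol barrier in enthalpy above the reactant at its lowest located minimum at ωB97M-V/def2-TZVP//B3LYP-D3(BJ)/def2-SVP in the gas phase. Going from electronic energy to enthalpy at B3LYP-D3(BJ)/def2-SVP in the gas phase lowers the barrier, counted from the reactant at its lowest located minimum, by 1.1 kcal/mol.

Free energy comes next, and its plain form is a 30.0 kcal/mol barrier in free energy (harmonic, 1 atm) above the reactant at its lowest located minimum at ωB97M-V/def2-TZVP//B3LYP-D3(BJ)/def2-SVP in the gas phase. Going from electronic energy to free energy (harmonic, 1 atm) at B3LYP-D3(BJ)/def2-SVP in the gas phase raises the barrier, counted from the reactant at its lowest located minimum, by 1.9 kcal/mol.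

Does the treatment of the low modes matter? Handling them differently yields a 29.1 kcal/mol barrier in free energy (low modes after Grimme, 1 atm) above the reactant at its lowest located minimum at ωB97M-V/def2-TZVP//B3LYP-D3(BJ)/def2-SVP in the gas phase.

One choice remains open. A standard state names the fixed pressure or concentration of each species to which a free energy is referred, and for dissolved species that reference is a concentration. Referred that way, the plain form comes to a 30.0 kcal/mol barrier in free energy (harmonic, 1 M) above the reactant at its lowest located minimum at ωB97M-V/def2-TZVP//B3LYP-D3(BJ)/def2-SVP in the gas phase. The low-mode form on that footing is a 29.1 kcal/mol barrier in free energy (low modes after Grimme, 1 M) above the reactant at its lowest located minimum at ωB97M-V/def2-TZVP//B3LYP-D3(BJ)/def2-SVP in the gas phase.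

Where does the step lead?

The step has a reaction energy of -14.1 kcal/mol in electronic energy between the minima at the two ends of the path at ωB97M-V/def2-TZVP//B3LYP-D3(BJ)/def2-SVP in the gas phase.

The path shows a reaction energy of -1.7 kcal/mol in electronic energy between the minima at the two ends of the path at B3LYP-D3(BJ)/def2-SVP in the gas phase.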